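`C[N:4]1[C:8](=[O:9])[C:1](=O)[C:5](Cl)=[C:3]1c1ccc([N+](=O)[O-])cc1`

A methyl group on N4, a para-nitrophenyl group on C3 and a chlorine atom on C5 are the groups on or next to the reacting atoms in `C[N:4]1[C:8](=[O:9])[C:1](=O)[C:5](Cl)=[C:3]1c1ccc([N+](=O)[O-])cc1>>C/[N:4]=[C:3](\c1ccc([N+](=O)[O-])cc1)[C:5](Cl)=[C:1]=O.[C-:8]#[O+:9]`. The step drawn here, read from left to right, is a loss of carbon monoxide from a pyrrole-2,3-dione to an imidoylketene.

The starting molecule is a five-membered ring of N4, C8, C1, C5 and C3. C8 is an amide carbonyl carbon, double-bonded to O9 and joined by single bonds to N4 and C1. C1 is a ketone carbonyl carbon, and its neighbour C5 is joined to C3 by the ring's double bond. N4 is bonded to three carbons: the methyl carbon, C3 and C8.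

Two molecules stand on the right. One is the open chain `C/N=C(/C(Cl)=C=O)c1ccc([N+](=O)[O-])cc1`, with the methyl-bearing nitrogen at one end and a ketene at the other. The second is carbon monoxide, `[C-:8]#[O+:9]`, made up of C8 and O9 and drawn with a triple bond, a formal negative charge on C8 and a formal positive charge on O9.

Two bonds break: N4-C8 and C8-C1. These are the two single bonds that hold C8 in the ring. No pair of atoms that stands apart on the left is bonded on the right; the new multiple bonds lie between atoms that are already joined. N4-C3 rises to a double bond, and C3 is now an imine carbon holding the aryl ring. C1-C5 rises to a double bond, and C1 is the ketene carbon that bears oxygen. C5-C3 drops to a single bond and links the imine to the ketene.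

The energies are electronic, in the gas phase; reaction energies are differences between the separate, relaxed molecules of the two sides; both levels are run on one set of geometries, from B3LYP-D3(BJ)/def2-SVP. From B3LYP-D3(BJ)/def2-SVP to B3LYP-D3(BJ)/def2-TZVP this step's reaction energy goes from 46.2 kcal/mol to 36.3 kcal/mol, a shift of -9.9 kcal/mol. For this class (226 counted steps), the median shift is -9.1 kcal/mol, with eight of ten between -9.6 kcal/mol and -8.5 kcal/mol; this step, one of those counted, lies under that span. With a further step of this class in hand, the class's rule gives its reaction energy at B3LYP-D3(BJ)/def2-TZVP as the one at B3LYP-D3(BJ)/def2-SVP less 9.1 kcal/mol, allowing 0.6 kcal/mol (how far the span above reaches from its median); what the margin covers is the shift's spread among the counted steps, not the error of either level. On this step: 46.2 kcal/mol less 9.1 kcal/mol gives 37.1 kcal/mol; at B3LYP-D3(BJ)/def2-TZVP the calculation gives 36.3 kcal/mol; 0.8 kcal/mol apart, outside the margin.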